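Start with the groups on the reacting atoms, as the reaction is drawn: `C[Se:2]CC#N.C[C:3](=[O:7])[O:6][OH:8]>>C[Se@@:2](CC#N)=[O:8].C[C:3]([OH:7])=[O:6]`. What sits on Se2? You find a methyl group and a cyanomethyl group, whose methylene carbon stands between Se2 and the cyano group. And on the other partner? C3 carries a methyl group, a double bond to O7 and a single bond to O6; O6 is bonded to O8, and O8 bears H8. As drawn, from left to right, this step is an oxidation of a selenide to the selenoxide by a peracid. On the left, then, you have the selenide and the peracid. On the right you have the selenoxide, in which Se2 carries O8 as a double bond and is drawn as a stereocentre, and acetic acid, in which O7 bears the former H8. Which bonds are new? Se2-O8 and H8-O7. Which are gone? O8-H8 and O8-O6. You can read this atom by atom: O8 passes from O6 to Se2, and H8 passes from O8 to O7. What happens at C3? Neither of its bonds to oxygen breaks, but C3-O7 drops to a single bond and O6-C3 rises to a double bond, which makes O6 the carbonyl oxygen of the acid.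

One set of geometries, optimised at B3LYP-D3(BJ)/def2-SVP, serves both levels; the energies are electronic, in the gas phase; a reaction energy is the difference between the separate, relaxed molecules of the two sides. At B3LYP-D3(BJ)/def2-SVP this step's reaction energy is -23.8 kcal/mol; at ωB97M-V/def2-TZVP it is -28.8 kcal/mol: the reaction energy shifts by -5.0 kcal/mol. In this class, with 36 steps counted, the median shift is -5.4 kcal/mol, with eight of ten between -6.0 kcal/mol and -4.1 kcal/mol; among those counted, this step lies inside that span. On a further step of the class, take 5.4 kcal/mol off the value at B3LYP-D3(BJ)/def2-SVP, and the result estimates its reaction energy at ωB97M-V/def2-TZVP, with a margin of 1.3 kcal/mol, as far as that span reaches from the median; the margin tells how well the one level can stand in for the other in this class, not how accurate either is. Worked on this step, -23.8 kcal/mol less 5.4 kcal/mol makes -29.2 kcal/mol; at ωB97M-V/def2-TZVP the calculation gives -28.8 kcal/mol, a gap of 0.4 kcal/mol, inside the margin.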